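`C[C:1](C)=[O+:4][O-:7].CC(C)C1([SH:3])CC1`

The bonds at issue are C1-S3, O7-H3 and S3-H3, and the reaction as drawn places them: `C[C:1](C)=[O+:4][O-:7].CC(C)C1([SH:3])CC1>>CC(C)C1([S:3][C:1](C)(C)[O:4][OH:7])CC1`. The step drawn here, read from left to right, is an addition of the S-H bond of a single thiol molecule across a carbonyl oxide, computed in the gas phase.

On the left stand two molecules. The carbonyl oxide `C[C:1](C)=[O+:4][O-:7]` has a central carbon, C1, that bears two methyl groups and is double-bonded to O4. O4 carries the formal positive charge and is joined to O7, which carries the formal negative charge. The thiol `CC(C)C1([SH:3])CC1` has its sulfur, S3, on a carbon of a three-membered ring, and that ring carbon also bears an isopropyl group. H3 is the hydrogen on S3. On the right stands one molecule, `CC(C)C1([S:3][C:1](C)(C)[O:4][OH:7])CC1`. Two bonds are new in it: C1-S3 forms between the central carbon of the oxide and the thiol sulfur, and O7-H3 forms at the terminal oxygen. H3 passes from S3 to O7, and S3-H3 is lost. C1-O4 drops to a single bond, and neither O4 nor O7 carries a formal charge on the product side. C1 now bears two methyl groups, S3 and O4. S3 links C1 to the ring carbon as a sulfide, and O7 ends a hydroperoxide group.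

Reaction energies are differences between the separate, relaxed molecules of the two sides; the comparison is of electronic energies in the gas phase; the geometries come from B3LYP-D3(BJ)/def2-SVP and stay the same at both levels. This step's reaction energy is -40.0 kcal/mol at B3LYP-D3(BJ)/def2-SVP and -34.5 kcal/mol at B3LYP-D3(BJ)/def2-TZVP; the shift is +5.5 kcal/mol. Within the class, over 92 counted steps, the shift has a median of +6.0 kcal/mol, eight of ten from +5.2 kcal/mol to +7.4 kcal/mol; this step, one of those counted, lies inside that span. With a further step of this class in hand, add 6.0 kcal/mol to the value at B3LYP-D3(BJ)/def2-SVP, and the result estimates that step's reaction energy at B3LYP-D3(BJ)/def2-TZVP, give or take 1.4 kcal/mol, as far as that span reaches from the median; that margin is on the change of level alone. Applied to this step, the rule turns -40.0 kcal/mol into -34.0 kcal/mol (plus 6.0 kcal/mol); the value computed at B3LYP-D3(BJ)/def2-TZVP is -34.5 kcal/mol; the two values lie 0.5 kcal/mol apart, inside the margin; without the median shift the two values lie 5.5 kcal/mol apart.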